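`C[CH:1]=[N+:2]=[N-:8].CC[C:3](C)=[CH2:7]`

Two bonds have to be made: C1-C3 forms between the carbon end of the diazo compound and the substituted alkene carbon, and N8-C7 forms between the terminal nitrogen and the methylene end of the alkene. No bond is broken outright. The partners are `C[CH:1]=[N+:2]=[N-:8]`, in which C1 bears a methyl group and a hydrogen and is linked through N2 to the terminal N8, and `CC[C:3](C)=[CH2:7]`, in which C3 bears a methyl and an ethyl group and C7 is an unsubstituted methylene carbon. The product is `CC[C@:3]1(C)[C@@H:1](C)[N:2]=[N:8][CH2:7]1`. In the drawn structures C1-N2 drops to a single bond and C3-C7 drops to a single bond, while N2 and N8 remain joined by a double bond in the ring. The formal charges on N2 and N8 of the diazo compound are absent in the product. C1, N2, N8, C7 and C3 are the atoms that close up, so the product holds a five-membered ring, and the reacting atoms at the transition state form a ring of five atoms as well. C3 and C1 both become stereocentres.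

Several things are open. How high is the barrier? Where on the path does the transition state lie? Do the two new bonds change in one stage or in two, and how far has each come at the top?

Some conventions are needed for the path. As to the measures of bonding, by bond order is meant the Wiberg bond order in the IAO basis, by charge the IAO charge. As to the energies, unless something else is named, an energy here is an electronic energy at B3LYP-D3(BJ)/def2-SVP in the gas phase, and a barrier is counted from the complex of the two partners.

The shape of the path comes next: along the path the bonds change in one stage. The top of the profile is then located: the transition state comes at 41% of the stretch of the path in which the bonds change. The computed climb to it is a 19.1 kcal/mol barrier in electronic energy above the complex of the two partners at B3LYP-D3(BJ)/def2-SVP in the gas phase. A second level on the same geometry yields a 21.4 kcal/mol barrier in electronic energy above the complex of the two partners at ωB97M-V/def2-TZVP//B3LYP-D3(BJ)/def2-SVP in the gas phase. How do the two new bonds stand relative to each other at this top? In the calculation, C1-C3 and N8-C7 are about equally far along at the transition state. With the bond orders as the yardstick, judged by how far the bond changes have come, the transition state is early.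

Beyond the saddle point the thing to look at is the pair of contacts C1-C3 and N8-C7, their lengths and their bond orders, at the place where their change reaches its midpoint. For the carbon-carbon contact, C1-C3 is half changed at 51% of the stretch of the path in which the bonds change. The optimised path shows that at 51% of the stretch of the path in which the bonds change the electronic energy at B3LYP-D3(BJ)/def2-SVP in the gas phase is 17.6 kcal/mol above the complex of the two partners, with C1-C3 at 2.17 Å (bond order 0.48), N8-C7 at 2.14 Å (0.46).

What remains is the product end of the stretch, where the ring atoms are to be inspected again for the same two distances and for the energy relative to the starting complex. There, at 97% of that stretch the energy is -17.0 kcal/mol, with C1-C3 at 1.69 Å (bond order 0.91), N8-C7 at 1.64 Å (0.91).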